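`CC(C)[C:1](C)=[C:2]=O.CC(C)[CH:9]=[O:8]>>CC(C)[C@:1]1(C)[C:2](=O)[O:8][C@@H:9]1C(C)C`

`CC(C)[C:1](C)=[C:2]=O.CC[CH:9]=[O:8]>>CC[C@@H:9]1[C@:1](C)(C(C)C)[C:2](=O)[O:8]1`

The two reactions shown share their class: either one, taken from left to right as drawn, is a [2+2] cycloaddition of a ketene with a carbonyl compound to a beta-lactone.

Both reactions have the same ketene on the left-hand side, `CC(C)[C:1](C)=[C:2]=O`, in which C2 is doubly bonded to C1 and to an oxygen atom, and C1 carries a methyl group and an isopropyl group. The second molecule on the left-hand side is a carbonyl compound with a double bond between C9 and O8 and one hydrogen on C9: `CC(C)[CH:9]=[O:8]` in the isopropyl member, `CC[CH:9]=[O:8]` in the ethyl member. The right-hand side is one molecule in each case, `CC(C)[C@:1]1(C)[C:2](=O)[O:8][C@@H:9]1C(C)C` in the isopropyl member and `CC[C@@H:9]1[C@:1](C)(C(C)C)[C:2](=O)[O:8]1` in the ethyl member. Its four-membered ring consists of C1, C2, O8 and C9. The right-hand side has two bonds that the left-hand side lacks, C1-C9 and C2-O8. C1-C2 drops to a single bond. C9-O8 drops to a single bond. The one group that is changed is the group on C9: an isopropyl group in the isopropyl member, an ethyl group in the ethyl member. It is attached directly to C9, one of the atoms whose bonds change: on the left-hand side to the carbonyl carbon, on the right-hand side to a ring carbon bonded to O8 and C1.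

The structures of reactants and products were optimised once, at B3LYP-D3(BJ)/def2-SVP, and their harmonic frequencies come from that level too; a difference of 1.0 kcal/mol or less is too close to call; above that, the lower reaction energy is the more negative or less positive one; the level B3LYP-D3(BJ)/def2-SVP and the gas phase are common to the four reaction energies; either member's reaction energy is a difference between the separate, relaxed molecules of the two sides: right-hand side less left-hand side; the zero-point-corrected energy of a molecule is its electronic energy together with what its harmonic vibrations hold at absolute zero.

In electronic energy the reaction energy of the isopropyl member is -31.8 kcal/mol and that of the ethyl member -33.0 kcal/mol; the ethyl member's reaction energy is the lower of the two, by 1.2 kcal/mol.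

The reaction energies in the zero-point-corrected energy are -26.9 kcal/mol (the isopropyl member) and -28.2 kcal/mol (the ethyl member); the ethyl member's reaction energy is the lower of the two, by 1.3 kcal/mol.

On paper, the ethyl member's reaction forwards and the isopropyl member's backwards add up to an exchange, whose energy is the ethyl member's reaction energy less the isopropyl member's.

The shifts from electronic energy to the zero-point-corrected energy are +4.9 kcal/mol (the isopropyl member) and +4.8 kcal/mol (the ethyl member): the difference goes from -1.2 kcal/mol to -1.3 kcal/mol, a change of 0.1 kcal/mol.

Within the class (461 counted pairs from 357 reactions), 0.2 kcal/mol is the median size of a difference's change, 4.8 kcal/mol that of a reaction energy's shift; in eight pairs out of ten the change is 0.4 kcal/mol or less; a lower member can be named in electronic energy in 393 pairs: in the zero-point-corrected energy the same member is lower in 388, the other in none, and the call is too close in 5; the pairs counted for the class include this pair.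

Given a further pair from this class, take the difference in the zero-point-corrected energy to be its value in electronic energy: within 0.4 kcal/mol of that value eight times out of ten; the lower member stays the lower in 388 of 393 pairs that can be ranked; a difference changes by 0.2 kcal/mol in the median, a reaction energy on its own shifts by 4.8 kcal/mol: at least twice as much; the accuracy of the harmonic treatment is not what these counts test.

In this pair the difference changes by 0.1 kcal/mol, within the rule's 0.4 kcal/mol; the ranking is the same both times: the ethyl member lies lower in electronic energy and in the zero-point-corrected energy.

How often such an estimate holds was counted on some computed cases of the class; for further cases it may hold less often.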